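Two reactions start from one skeleton. In `C/[N+:3]([CH2-:5])=[CH:9]\c1ccc([N+](=O)[O-])cc1.Br[C:4]#[CH:1]>>C[N:3]1[CH2:5][CH:1]=[C:4](Br)[C@H:9]1c1ccc([N+](=O)[O-])cc1` the chain C5, N3, C9 carries a formal positive charge on N3 and a formal negative charge on C5. N3 bears a methyl group and C9 bears a 4-nitrophenyl group, while the partner has bromine on C4 and hydrogen on C1. In `C/[N+:3]([CH2-:5])=[CH:9]\[C:8](C)=O.Br[C:4]#[CH:1]>>C[N:3]1[CH2:5][CH:1]=[C:4](Br)[C@@H:9]1[C:8](C)=O` the one change is the group on C9, which is now acetyl. C9-C4 and C5-C1 form in both reactions, N3-C9 goes from double to single, and C4-C1 is drawn triple on the left and double on the right. The product ring has five atoms: N3, C5, C1, C4 and C9. The changed group therefore sits directly on an atom that gains a bond.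

What should that group do to the barrier? The forecaster reasoned that the barrier would turn on what the group surrendered as C9 pyramidalised. It reasoned that the acetyl carbonyl would start in full conjugation and that this conjugation would be lost almost completely once C9 was saturated. It thought that the nitro group would work through the ring and that more of the stabilisation would be kept as the ring twisted. The forecaster concluded that the 4-nitrophenyl member would have the lower barrier, and it judged how wide the gap would be.

How high are the two barriers? Unless the sentence names something else, read every energy as electronic energy at ωB97M-V/def2-TZVP on geometries from B3LYP-D3(BJ)/def2-SVP in the gas phase and every barrier as measured from the separated molecules. The blind forecast that the 4-nitrophenyl member would have the lower barrier holds: the barrier in electronic energy above the separated molecules at ωB97M-V/def2-TZVP//B3LYP-D3(BJ)/def2-SVP in the gas phase for the 4-nitrophenyl member, -0.5 kcal/mol, is lower than that for the acetyl member, 4.0 kcal/mol. As for the margin, the blind forecast of 2.0 kcal/mol for the gap by which the 4-nitrophenyl member would lie below the other, both barriers taken in electronic energy above the separated molecules at ωB97M-V/def2-TZVP//B3LYP-D3(BJ)/def2-SVP in the gas phase, came out 2.5 kcal/mol too small. In the calculation, the barrier in electronic energy above the separated molecules at ωB97M-V/def2-TZVP//B3LYP-D3(BJ)/def2-SVP in the gas phase of the 4-nitrophenyl member lies 4.5 kcal/mol below that of the acetyl member.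

How far has each transition state come? The bond orders are of Wiberg's kind, in the IAO basis and the charges are IAO charges, at B3LYP-D3(BJ)/def2-SVP. The transition state is early in both members. At the transition state of the 4-nitrophenyl member the reacting atoms form a ring of five atoms, and C5-C1 and C9-C4 are about equally far along at the transition state of the 4-nitrophenyl member. At the transition state of the acetyl member the carbonyl group on C9 is s-cis, with its oxygen on the same side of its bond to C9 as the double bond C9-N3. The two members are about the same in the mean share of their change in bond order that the two forming bonds have made, the charge on C4, the charge on C1 and the synchronicity, all at the transition state.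

What differs, then? The atom to ask about is C9, the carrier of the changed group. At this atom, the charge on C9 at the transition state of the 4-nitrophenyl member, -0.13 e, is more positive than that at the transition state of the acetyl member, -0.19 e. The other end of the chain through N3 is C5, the atom that takes the bond to C1. There, the charge on C5 at the transition state of the acetyl member, -0.22 e, is more positive than that at the transition state of the 4-nitrophenyl member, -0.25 e.

Where does the step end? Both products have the five-membered ring, with bromine on C4 and the changed group on C9. The reaction energy in electronic energy between the separate, relaxed molecules of the two sides at ωB97M-V/def2-TZVP//B3LYP-D3(BJ)/def2-SVP in the gas phase for the 4-nitrophenyl member, -93.9 kcal/mol, is lower than that for the acetyl member, -81.7 kcal/mol.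

Last comes a second pair of barriers: the barrier in electronic energy above the separated molecules at B3LYP-D3(BJ)/def2-SVP in the gas phase for the 4-nitrophenyl member, -2.5 kcal/mol, is lower than that for the acetyl member, 0.8 kcal/mol.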